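The bonds I have to make in `[CH2:4]=[S+:5][O-:8].C[C:1](C)=[CH:9]C(F)F>>C[C:1]1(C)[CH2:4][S:5][O:8][C@H:9]1C(F)F` are C4-C1 and O8-C9. As drawn, from left to right, this step is a 1,3-dipolar cycloaddition of a sulfine (a thiocarbonyl oxide) to an alkene. On the left stands the sulfine `[CH2:4]=[S+:5][O-:8]`, a three-atom chain: C4 is a methylene end, doubly bonded to S5; S5 carries the formal plus charge and O8, bonded to S5, the formal minus charge. Its partner is the alkene `C[C:1](C)=[CH:9]C(F)F`, with a C1-C9 double bond. C1 bears two methyl groups; C9 bears one hydrogen and the difluoromethyl group. On the right stands one neutral molecule, `C[C:1]1(C)[CH2:4][S:5][O:8][C@H:9]1C(F)F`, a saturated five-membered ring with sulfur and oxygen as neighbours. The ring runs C1, C4, S5, O8, C9 and back to C1. What is gone are two double bonds: C4-S5 drops to a single bond, and C1-C9 drops to a single bond. The formal charges on S5 and O8 are gone as well. In the product, C1 has four carbon neighbours: its two methyl groups, C4 and C9. C9 now carries O8 and is drawn with a defined configuration.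

The two levels differ in how the energy is computed, not in the structures: the geometries are those of B3LYP-D3(BJ)/def2-SVP; the comparison is of electronic energies in the gas phase; reaction energies are differences between the separate, relaxed molecules of the two sides. This step's reaction energy is -45.4 kcal/mol at B3LYP-D3(BJ)/def2-SVP and -24.4 kcal/mol at B3LYP-D3(BJ)/def2-TZVP: the reaction energy shifts by +21.0 kcal/mol. For this class (512 counted steps), shifts run from +17.3 kcal/mol to +19.8 kcal/mol in eight cases of ten, with a median of +18.3 kcal/mol; this step is among those counted and lies over that span. With a further step of this class in hand, add 18.3 kcal/mol to its reaction energy at B3LYP-D3(BJ)/def2-SVP to estimate the one at B3LYP-D3(BJ)/def2-TZVP, give or take 1.5 kcal/mol, as far as that span reaches from the median; that margin is on the change of level alone. On this step: -45.4 kcal/mol plus 18.3 kcal/mol gives -27.1 kcal/mol; at B3LYP-D3(BJ)/def2-TZVP the calculation gives -24.4 kcal/mol; the two values lie 2.7 kcal/mol apart, outside the margin.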